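Here is the step as drawn, and start with the groups on the reacting atoms: `C/[N:2]=[C:6](\c1ccc(-c2ccccc2F)cc1)[N:5]=[N+:8]=[N-:1]>>C[n:2]1[c:6](-c2ccc(-c3ccccc3F)cc2)[n:5][n:8][n:1]1`. As drawn, from left to right, this step is an azide-tetrazole ring closure. What sits on N2? You find a methyl group there, and N2 is joined by a double bond to C6. What does C6 carry? It bears a phenyl ring, and the para position of that ring holds an ortho-fluorophenyl ring. The third neighbour of C6 is N5, the inner atom of the azide group. That group is a chain of three nitrogens, N5, N8 and N1, with a formal positive charge on N8 and a formal negative charge on the terminal atom, N1. The molecule on the left is therefore an imidoyl azide, with the methyl-bearing N2 and the azide terminus N1 both attached, through short links, to the same carbon framework. What stands on the right? It is a tetrazole, a five-membered ring of one carbon and four nitrogens, and you will find no formal charge on it as drawn. Which bond is new? N2-N1 forms, and it closes the ring. Which bond is gone? None breaks as drawn: the ring is made from a chain of atoms that were already linked. Now write the ring with localised single and double bonds. C6-N5 rises to a double bond, and N2-C6 and N5-N8 each drop to a single bond. The energies are electronic, in the gas phase; by reaction energy is meant the difference between the reactant and the product, each at its lowest located minimum; the two levels differ in how the energy is computed, not in the structures: the geometries are those of B3LYP-D3(BJ)/def2-SVP. At B3LYP/def2-SVP this step's reaction energy is -18.0 kcal/mol; at B3LYP-D3(BJ)/def2-SVP it is -18.3 kcal/mol, a shift of -0.3 kcal/mol. Within the class, over 401 counted steps, the median shift is -0.8 kcal/mol and eight of ten fall between -1.2 kcal/mol and -0.3 kcal/mol; this step, one of those counted, lies at the upper end of that span. On a further step of the class, the estimate of the reaction energy at B3LYP-D3(BJ)/def2-SVP is the value at B3LYP/def2-SVP less 0.8 kcal/mol, allowing 0.5 kcal/mol (how far that span reaches from its median); such a margin covers the move from one level to the other and says nothing of the error left at the second. For this step the rule yields -18.0 kcal/mol less 0.8 kcal/mol, that is -18.8 kcal/mol; at B3LYP-D3(BJ)/def2-SVP the calculation gives -18.3 kcal/mol, a gap of 0.5 kcal/mol, inside the margin.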